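Bonds to break and bonds to make are read from the labels of the reaction as drawn, `C[C@@:3]1(C2OCCO2)[CH2:9][O:5][C:8]1=O>>C[C:3](C1OCCO1)=[CH2:9].O=[C:8]=[O:5]`: C3-C8 breaks, C9-O5 breaks, C3-C9 rises to a double bond and O5-C8 rises to a double bond. The step drawn here, read from left to right, is a loss of carbon dioxide from a beta-lactone ([2+2] cycloreversion to an alkene). The reactant `C[C@@:3]1(C2OCCO2)[CH2:9][O:5][C:8]1=O` is a single molecule with two rings, a four-membered lactone and a five-membered dioxolane, which share no atom. The lactone ring consists of C3, C8, O5 and C9, in that sequence. Both broken bonds belong to this ring and have no atom in common. C8 is the carbonyl carbon and O5 the ring oxygen of the ester linkage. C3 is a quaternary carbon and carries a methyl group and the dioxolane ring, attached through that ring's acetal carbon. C9 is a methylene carbon. C3 is a stereocentre in the drawing of the reactant, and the product side shows no stereocentre at that atom. The product side holds two molecules. One is the alkene `C[C:3](C1OCCO1)=[CH2:9]`, whose double bond joins C3 to the methylene end C9. The other is carbon dioxide, `O=[C:8]=[O:5]`, which takes C8, its carbonyl oxygen and O5 from the lactone ring. In this class one molecule becomes two; both reaction energies are differences between the separate, relaxed molecules of the two sides, product side less reactant side; everything here is at B3LYP-D3(BJ)/def2-SVP in the gas phase, the geometries and harmonic frequencies too. In electronic energy the reaction energy is -8.1 kcal/mol, with zero-point energy -11.4 kcal/mol: this step's correction comes to -3.3 kcal/mol. Every vibration keeps some energy even at absolute zero, its zero-point energy; one molecule ends as two, so some vibrations have turned into free motion, and the product side holds less zero-point energy. Across all classes, over 8,144 computed steps in which one molecule becomes two (none larger than 24 non-hydrogen atoms), -3.8 kcal/mol is the median correction, and from -5.0 kcal/mol to -2.4 kcal/mol lie four in five; where no class is known, take 3.8 kcal/mol off the electronic reaction energy and keep a margin of 1.4 kcal/mol. In this one class 172 steps are counted: median correction -2.6 kcal/mol, four fifths of them between -3.2 kcal/mol and -2.3 kcal/mol; this step's own correction lies under that range. For a further step of the class: take 2.6 kcal/mol off its electronic reaction energy to obtain the one with zero-point energy; margin 0.6 kcal/mol, that range's farthest reach from its median; it is the correction's spread that the margin measures: how accurate the reaction energy is at this level is another matter. For this step the count of molecules alone leads to -11.9 kcal/mol, the calculation to -11.4 kcal/mol: a gap of 0.5 kcal/mol, inside the count's margin of 1.4 kcal/mol. By the class's rule the estimate is -8.1 kcal/mol less 2.6 kcal/mol, or -10.7 kcal/mol: a gap of 0.7 kcal/mol to the computed -11.4 kcal/mol, outside that rule's margin of 0.6 kcal/mol; the nearer estimate is the coarser one.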